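Look at the reaction as drawn, `COC(OC)[C:3](=[O:1])[CH2:5][B:9]1OCCCO1>>COC(OC)[C:3]([O:1][B:9]1OCCCO1)=[CH2:5]`: B9-O1 has to form and B9-C5 has to break. Along the carbon skeleton, C5-C3 rises to a double bond and C3-O1 drops to a single bond, so the ketone carbonyl on the left is gone on the right, where C5 stands as a methylene end. The carbon with its two methoxy groups and the six-membered ring stand unchanged on both sides of the arrow. As drawn, from left to right, this step is a 1,3-shift of boron from carbon to oxygen in an alpha-boryl ketone.

So what is open? How high is the saddle point between these two structures, and when you quote a barrier for it, which number do you mean? One saddle point gives several numbers, all correct, and you are going to walk through them.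

Fix the ground rules ahead of any number. The setting, unless another is named: electronic energy, ωB97M-V/def2-TZVP//B3LYP-D3(BJ)/def2-SVP, the gas phase, with a barrier measured from the reactant at its lowest located minimum. In the calculation, the saddle point carries a 31.2 kcal/mol barrier at ωB97M-V/def2-TZVP//B3LYP-D3(BJ)/def2-SVP in the gas phase, in electronic energy, above the reactant at its lowest located minimum. Call that the bare electronic value; you start from it.

What does zero-point energy do to it? You get a 29.5 kcal/mol barrier at ωB97M-V/def2-TZVP//B3LYP-D3(BJ)/def2-SVP in the gas phase, in electronic energy with zero-point energy, above the reactant at its lowest located minimum. And enthalpy? Here you have a 29.3 kcal/mol barrier at ωB97M-V/def2-TZVP//B3LYP-D3(BJ)/def2-SVP in the gas phase, in enthalpy, above the reactant at its lowest located minimum. Now go on to free energy, with every mode harmonic. That kind of energy yields a 29.5 kcal/mol barrier at ωB97M-V/def2-TZVP//B3LYP-D3(BJ)/def2-SVP in the gas phase, in free energy (harmonic, 1 atm), above the reactant at its lowest located minimum.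

The treatment of low modes after Grimme gives each vibration an entropy between that of a harmonic oscillator and that of a free rotor, closer to the rotor the softer the vibration, and it leaves zero-point energy and enthalpy harmonic. Low modes treated that way give a 29.7 kcal/mol barrier at ωB97M-V/def2-TZVP//B3LYP-D3(BJ)/def2-SVP in the gas phase, in free energy (low modes after Grimme, 1 atm), above the reactant at its lowest located minimum.

Change the standard state and look again. The harmonic treatment comes to a 29.5 kcal/mol barrier at ωB97M-V/def2-TZVP//B3LYP-D3(BJ)/def2-SVP in the gas phase, in free energy (harmonic, 1 M), above the reactant at its lowest located minimum. The treatment after Grimme arrives at a 29.7 kcal/mol barrier at ωB97M-V/def2-TZVP//B3LYP-D3(BJ)/def2-SVP in the gas phase, in free energy (low modes after Grimme, 1 M), above the reactant at its lowest located minimum.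

So much for the kind of energy. Now hold the structures still and change only the level of theory. What do you see? One set of structures, the saddle point and the minima on both sides as optimised at B3LYP-D3(BJ)/def2-SVP, gives a barrier in electronic energy above the reactant at its lowest located minimum in the gas phase of 33.8 kcal/mol at B3LYP-D3(BJ)/def2-SVP, 31.6 kcal/mol at B3LYP/6-31G(d), 34.4 kcal/mol at B3LYP-D3(BJ)/6-31G(d), 30.2 kcal/mol at PBE0-D3(BJ)/def2-SVP and 31.2 kcal/mol at ωB97M-V/def2-TZVP.

Hold each one against the level of the geometries. With B3LYP-D3(BJ)/def2-SVP as the reference, B3LYP/6-31G(d)//B3LYP-D3(BJ)/def2-SVP gives a barrier, counted from the reactant at its lowest located minimum, that is 2.2 kcal/mol lower, in electronic energy in the gas phase. Then, with B3LYP-D3(BJ)/def2-SVP as the reference, B3LYP-D3(BJ)/6-31G(d)//B3LYP-D3(BJ)/def2-SVP moves the barrier, counted from the reactant at its lowest located minimum, by no more than 0.6 kcal/mol, in electronic energy in the gas phase: the two values count as about the same. And for the last comparison, with B3LYP-D3(BJ)/def2-SVP as the reference, PBE0-D3(BJ)/def2-SVP//B3LYP-D3(BJ)/def2-SVP gives a barrier, counted from the reactant at its lowest located minimum, that is 3.6 kcal/mol lower, in electronic energy in the gas phase.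

Where does the molecule end up once it has crossed the saddle point? Look at the right side of the drawing again. The step has a reaction energy of -15.5 kcal/mol at B3LYP-D3(BJ)/def2-SVP in the gas phase, in electronic energy, between the minima at the two ends of the path. The step carries a reaction energy of -13.9 kcal/mol at ωB97M-V/def2-TZVP//B3LYP-D3(BJ)/def2-SVP in the gas phase, in electronic energy, between the minima at the two ends of the path.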